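What sits at the reacting atoms of `O=[N+]([O-])c1ccc(/[N:8]=[CH:6]/[CH:4]=[N+:7]=[N-:3])cc1>>O=[N+]([O-])c1ccc(-[n:8]2[n:3][n:7][cH:4][cH:6]2)cc1`? N8 is the imine nitrogen: it bears the para-nitrophenyl group and is double-bonded to C6. C6 carries one hydrogen and is joined to C4, which also carries one hydrogen and holds the diazo group. That group runs from C4 through N7 to N3, with a formal positive charge on N7 and a formal negative charge on N3.

The step drawn here, read from left to right, is a ring closure of an alpha-diazoimine to a 1,2,3-triazole.

Which atoms meet? The chain N8, C6, C4, N7, N3 has five atoms, with the imine nitrogen at one end and the terminal diazo nitrogen at the other. The bond that forms is N8-N3, and it joins these two ends.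

Which other bonds change as drawn? N8-C6 and C4-N7 drop to single bonds, and C6-C4 rises to a double bond. The formal charges on N7 and N3 are gone.

What is new in the product? It has a five-membered ring, closed by the new bond, and N8 is now a ring nitrogen that bears the para-nitrophenyl group and is bonded to N3.

Geometries from B3LYP-D3(BJ)/def2-SVP; on them electronic energies in the gas phase, barriers from the minimum at the reactant end of the path. This step's barrier reads 7.8 kcal/mol at B3LYP-D3(BJ)/def2-SVP and 10.1 kcal/mol at ωB97M-V/def2-TZVP, a move by +2.3 kcal/mol. The 35 steps of its class computed alike show +2.3 kcal/mol in the median for that change, eight of ten between +2.1 kcal/mol and +2.3 kcal/mol: this step lies at the upper edge of that span. Take the barrier at B3LYP-D3(BJ)/def2-SVP of a next step computed alike and add the median of its class; the barrier at ωB97M-V/def2-TZVP should lie within 0.2 kcal/mol of that: it held in eight of ten or more of these steps. Taken as it is, this step's barrier at B3LYP-D3(BJ)/def2-SVP misses the one at ωB97M-V/def2-TZVP by 2.3 kcal/mol; the class's median added gives a sum of 10.1 kcal/mol, 0.0 kcal/mol away: within the allowance. This step is one of the 35 steps counted.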